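A: In `c1cnc2c(-c3n(-c4c[c:8]c(OC[CH:7]=[CH2:6])nc4N2CC)ccn3)c1>>c1nc2N(c3c(c[c:8]4[C@@H:7]([CH2:6])COc4n3)-n3ccnc3-c2cc1)CC`, the one bond to make is C7-C8, and the drawn structures show no bond breaking outright.

B: What else changes on the allyl side?

A: C6-C7 is a double bond in the reactant and falls to a single bond in the product. In the product, C6 is a methylene end that carries the unpaired electron.

B: And what sits next to the reacting atoms?

A: C8 is a ring carbon that bears no hydrogen. One neighbour of C8 carries an oxygen, and that oxygen is bonded to a methylene group, which is bonded to C7. The drawing shows an attack of an aryl radical on an allyl group that makes a five-membered ring.

B: How close are C7 and C8 in the transition structure, and what has become of C6-C7 there?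

A: The optimised saddle point has a C7-C8 length of 2.28 Å in the transition state, together with a C6-C7 distance of 1.35 Å at the transition state.

B: What are those bonds in the structures on either side?

A: On the reactant side, the computation shows C6-C7 at 1.32 Å in the path's first minimum. Next come C7-C8 at 1.51 Å at the path's product end and C6-C7 at 1.48 Å at the product end.

B: What is the barrier?

A: For the energies, numbers mean gas-phase free energy (298 K and 1 atm, low modes after Grimme), counted from the minimum on the reactant side. OrbMol v2 (a neural network potential) produced energies and geometries. The computation shows a barrier of 3.2 kcal/mol. The path began from one initial conformer.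

B: And where does the step finish?

A: The step comes with a reaction energy of -32.9 kcal/mol from start to end of the path. The potential imitates ωB97M-V in def2-TZVPD.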